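`CN[CH:9]([NH2:6])[CH2:5]C.C=[C:3]=[NH:1]`

Two bonds have to be made, C5-C3 and N1-H6, and two have to be broken, C5-C9 and H6-N6, all in one drawn reaction: `CN[CH:9]([NH2:6])[CH2:5]C.C=[C:3]=[NH:1]>>[H]/[N:6]=[CH:9]\NC.C=[C:3]([NH2:1])[CH2:5]C`. I read it the way I read any scheme, by working out what sits where. One reactant, `C[CH2:5][CH:9]([NH2:6])NC`, has a carbon, C9, that carries an amino group with N6, a methylamino group, a hydrogen and an ethyl group joined through C5. The other, `C=[C:3]=[NH:1]`, is a chain of three heavy atoms: a methylene end, then C3, then N1, joined by two double bonds, with a hydrogen on N1.

So the ethyl group has to come off C9 and go onto C3, and H6 has to go from N6 to N1. On the product side, C9-N6 rises to a double bond, which gives `[H]/[N:6]=[CH:9]\NC`, and C3-N1 drops to a single bond, which gives `C=[C:3]([NH2:1])[CH2:5]C`. C9 keeps its methylamino group, and C3 keeps its methylene end. Counting the atoms that take part, C5, C3, N1, H6, N6 and C9 make up the ring of six atoms in the transition state.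

Three things are open for anyone planning around this step. How high is the barrier? Where on the path does the transition state lie? And does the carbon skeleton change over together with the hydrogen, or do the bonds change one after the other?

For the numbers that come, energies are given in electronic energy at B3LYP-D3(BJ)/def2-SVP in the gas phase, unless something else is named, and a barrier is counted from the complex of the two partners. And by bond order is meant the Wiberg bond order in the IAO basis.

The four bonds are what to watch along the path, each by its length and bond order, with the energy beside them. 2% into the stretch of the path in which the bonds change, the electronic energy at B3LYP-D3(BJ)/def2-SVP in the gas phase stands at 39.0 kcal/mol above the complex of the two partners; C5-C3 is 2.56 Å long (bond order 0.03), N1-H6 is 1.99 Å long (0.04), C5-C9 is 1.90 Å long (0.81), H6-N6 is 1.02 Å long (0.89).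

Now to the top of the climb. The transition state comes at 37% of the stretch of the path in which the bonds change, and judged by how far the bond changes have come, the transition state is early. The height of that top comes to a barrier of 61.9 kcal/mol in electronic energy above the complex of the two partners at B3LYP-D3(BJ)/def2-SVP in the gas phase. Right beside it stands a barrier of 70.7 kcal/mol in electronic energy above the complex of the two partners at ωB97M-V/def2-TZVP//B3LYP-D3(BJ)/def2-SVP in the gas phase.

Next I want the sequence, starting from the carbon skeleton. Which bonds go ahead of which? Along the path C5-C9 changes before H6-N6, and along the path C5-C9 changes before N1-H6. On the hydrogen's side of the ring, along the path H6-N6 and N1-H6 change together. Along the path H6-N6 lags behind C5-C3. Put on the stretch itself, C5-C9 is half changed at 29% of the stretch of the path in which the bonds change, and H6-N6 is half changed at 76% of that stretch.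

Does the path stop anywhere on the way? The path has a single stage.

Then come the same four bonds once more, at the other side of the stretch. 100% into the stretch of the path in which the bonds change, the electronic energy at B3LYP-D3(BJ)/def2-SVP in the gas phase stands at 11.8 kcal/mol below the complex of the two partners; C5-C3 is 1.60 Å long (bond order 0.98), N1-H6 is 1.04 Å long (0.80), C5-C9 is 2.69 Å long (0.01), H6-N6 is 1.75 Å long (0.12). At 100% of that stretch the path is not yet at its end: the energy there lies 17.9 kcal/mol above the minimum at the product end of the path. The calculation finds a reaction energy in electronic energy between the minima at the two ends of the path at B3LYP-D3(BJ)/def2-SVP in the gas phase that comes to -29.7 kcal/mol.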